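Start with what you can see in the drawing. In `[O:6]=[C:5](c1ccoc1)C(F)(F)F`, the carbonyl carbon C5 carries a trifluoromethyl group on one side and a 3-furyl ring on the other, with O6 doubly bonded to it. Its partner is `[BH3-:4][NH2+:8]C1CC1`, where N8 bears a cyclopropyl group and H8, and B4 next to it bears H4.

What happens when the two meet? Here is the step as drawn: `C1CC1[NH2+:8][BH3-:4].FC(F)(F)[C:5](c1ccoc1)=[O:6]>>C1CC1[NH:8][BH2:4].FC(F)(F)[C@@H:5](c1ccoc1)[OH:6]`. You can read the changes straight off it: H4 goes from B4 to C5, and H8 goes from N8 to O6. Two bonds form, H4-C5 and H8-O6, and two break, B4-H4 and H8-N8. All four members share these changes.

So what differs? Only the second group on C5, which sits directly on a reacting atom: 3-furyl, ethyl, cyclopropyl or 2-furyl. Two of these groups are furan rings of five atoms. The 2-furyl member, `O=C(c1ccco1)C(F)(F)F`, is attached through the ring carbon next to the ring oxygen, and the 3-furyl member through a ring carbon one atom removed from it. The other two groups are saturated: the ethyl member, `CCC(=O)C(F)(F)F`, has an open chain, and the cyclopropyl member, `O=C(C1CC1)C(F)(F)F`, has a ring of three carbons.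

What should that do to the barrier? The forecaster reasoned that a group conjugating with the carbonyl would stabilize the ketone and would have to give that up on the way to the transition state. The forecaster judged that the 2-furyl member would have the highest barrier, because its ring oxygen would push electron density straight onto the carbonyl carbon. The forecaster reasoned that the 3-furyl ring would feed that position less directly, so its barrier should sit just below. The forecaster thought that the bent ring bonds of the cyclopropyl group would conjugate more weakly than a furan ring, so that member should come next. The ethyl group was expected to offer inductive donation alone, so its barrier should be the lowest of the four.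

Now for the energies: the level is ωB97M-V/def2-TZVP//B3LYP-D3(BJ)/def2-SVP in the gas phase, the energies are given in electronic energy and a barrier is counted from the separated molecules, unless something else is named. The blind forecast that the barriers would rise in the order the ethyl member, the cyclopropyl member, the 3-furyl member and the 2-furyl member holds as far as the calculation tells them apart: in rising order of the barrier in electronic energy above the separated molecules at ωB97M-V/def2-TZVP//B3LYP-D3(BJ)/def2-SVP in the gas phase: the ethyl member, -0.8 kcal/mol; the cyclopropyl member, 1.1 kcal/mol, and the 2-furyl member, 1.5 kcal/mol, and the 3-furyl member, 1.9 kcal/mol, about the same. Across the four members you get a range of 2.7 kcal/mol between the lowest and the highest value of the barrier in electronic energy above the separated molecules at ωB97M-V/def2-TZVP//B3LYP-D3(BJ)/def2-SVP in the gas phase in the series.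

Which other quantity might move with the barrier? Take the reaction energy. In rising order of the reaction energy in electronic energy between the separate, relaxed molecules of the two sides at ωB97M-V/def2-TZVP//B3LYP-D3(BJ)/def2-SVP in the gas phase: the ethyl member, -27.3 kcal/mol; the 2-furyl member, -25.8 kcal/mol; the cyclopropyl member, -24.3 kcal/mol, and the 3-furyl member, -24.2 kcal/mol, about the same.

Now turn to the saddle point itself. The charges are IAO charges and the bond orders are of Wiberg's kind, in the IAO basis, at B3LYP-D3(BJ)/def2-SVP. How far have the bonds come there? The transition state is early in all four members. In numbers, the four forming and breaking bonds have made 34% of their change in bond order on average at the transition state of the 3-furyl member, and the four forming and breaking bonds have made 35% of their change in bond order on average at the transition state of the 2-furyl member.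

What about a single distance? For the new H4-C5 contact you find H4-C5 measuring 1.42 Å at the transition state of the 3-furyl member beside H4-C5 measuring 1.40 Å at the transition state of the ethyl member. The other pair shows H4-C5 measuring 1.40 Å at the transition state of the cyclopropyl member and H4-C5 measuring 1.42 Å at the transition state of the 2-furyl member.

And how evenly do the bonds change? You read a synchronicity of 0.79 at the transition state of the 3-furyl member and a synchronicity of 0.80 at the transition state of the ethyl member, then a synchronicity of 0.78 at the transition state of the cyclopropyl member and a synchronicity of 0.79 at the transition state of the 2-furyl member.

Now look at individual bonds. At the transition state of the 3-furyl member, H8-N8 is less advanced than B4-H4, and H8-O6 and H8-N8 are about equally far along at the transition state of the 3-furyl member. On the carbon side, at the transition state of the 2-furyl member, H4-C5 is further along than H8-O6.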